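`O=c1o[cH:5][cH:7][cH:6][cH:8]1.c1coc([CH:9]=[CH2:3])n1>>O=C1O[C@H:5]2[CH:7]=[CH:6][C@@H:8]1[CH2:3][C@H:9]2c1ncco1`

`O=c1o[cH:5][cH:7][cH:6][cH:8]1.C1CC1[CH:9]=[CH2:3]>>O=C1O[C@H:5]2[CH:7]=[CH:6][C@@H:8]1[CH2:3][C@H:9]2C1CC1`

The two reactions shown share their class: either one, taken from left to right as drawn, is a Diels-Alder reaction of a 2-pyrone with an alkene.

In the oxazol-2-yl member and the cyclopropyl member alike, the left-hand side holds the pyrone `O=c1[cH:8][cH:6][cH:7][cH:5]o1`, in which the carbonyl carbon is bonded to C8 and the ring oxygen to C5. Beside it stands an alkene with a methylene end at C3 and one substituent on C9: `[CH2:3]=[CH:9]c1ncco1` in the oxazol-2-yl member, `[CH2:3]=[CH:9]C1CC1` in the cyclopropyl member. The right-hand side of each reaction is a single bicyclic molecule. Two bonds form, C8-C3 and C5-C9, and none breaks. They close a six-membered carbocycle running through C5, C7, C6, C8, C3 and C9, which the lactone unit bridges from C8 to C5. C3-C9 drops to a single bond, as do C7-C5 and C8-C6, and C6-C7 rises to a double bond. The one group that is changed is the substituent on C9: an oxazol-2-yl ring in one member, a cyclopropyl ring in the other. On the left-hand side it sits on the alkene carbon C9, double-bonded to C3. On the right-hand side it sits on the ring carbon C9, bonded to C3 and C5, directly on one end of the new bond C5-C9.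

One definition serves both members: right-hand side less left-hand side, taken between the separate, relaxed molecules of the two sides; what is compared throughout is the electronic reaction energy in the gas phase; lower means more negative or less positive, and a lower member is named only where the two differ by more than 1.0 kcal/mol; structures are not part of the comparison: reactants and products are those optimised at B3LYP-D3(BJ)/def2-SVP for both levels.

For the reaction energy at B3LYP-D3(BJ)/def2-SVP the calculation returns -23.2 kcal/mol for the oxazol-2-yl member and -25.5 kcal/mol for the cyclopropyl member; the two differ by 2.3 kcal/mol, with the cyclopropyl member the lower.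

Taken at ωB97M-V/def2-TZVP, the reaction energy is -28.9 kcal/mol in the oxazol-2-yl member's case and -30.5 kcal/mol in the cyclopropyl member's; the difference comes to 1.6 kcal/mol, and the lower value belongs to the cyclopropyl member.

The difference, the cyclopropyl member's reaction energy less the oxazol-2-yl member's, is what a formal exchange would cost or give: the cyclopropyl member's reaction forwards together with the oxazol-2-yl member's backwards.

The step from B3LYP-D3(BJ)/def2-SVP to ωB97M-V/def2-TZVP changes the reaction energy of the oxazol-2-yl member by -5.7 kcal/mol and that of the cyclopropyl member by -5.0 kcal/mol: the difference goes from -2.3 kcal/mol to -1.6 kcal/mol, a change of 0.7 kcal/mol.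

For this class the count runs over 178 pairs, which draw on 125 reactions: one reaction energy shifts by 5.2 kcal/mol and a pair's difference by 0.6 kcal/mol (median sizes); in eight pairs out of ten the difference changes by 1.3 kcal/mol at most; 124 pairs can be ranked at B3LYP-D3(BJ)/def2-SVP, and at ωB97M-V/def2-TZVP the ranking is unchanged in 101, reversed in none and lost, as too close, in 23; that count includes this pair.

In the case of one more pair from this class, the difference at B3LYP-D3(BJ)/def2-SVP is kept as the estimate at ωB97M-V/def2-TZVP, with 1.3 kcal/mol either way covering eight cases out of ten; the ranking is kept in 101 of 124 ranked pairs; one reaction energy alone shifts by 5.2 kcal/mol in the median, at least double the 0.6 kcal/mol of a difference; whether either level is right in itself, these counts do not say.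

Held against that rule, this pair's difference changes by 0.7 kcal/mol, within the rule's 1.3 kcal/mol; the cyclopropyl member stays the lower member, at B3LYP-D3(BJ)/def2-SVP and at ωB97M-V/def2-TZVP.

How often such an estimate holds was counted on some computed cases of the class; for further cases it may hold less often.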